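`[CH:9]#[N+:4][NH-:2].O=[N+]([O-])c1cccc(C[C:3]#[CH:8])c1`

The ring in which the bonds change has five atoms, C9, N4 and N2 from one molecule and C3 and C8 from the other, as drawn in `[CH:9]#[N+:4][NH-:2].O=[N+]([O-])c1cccc(C[C:3]#[CH:8])c1>>O=[N+]([O-])c1cccc(C[c:3]2[cH:9][n:4][nH:2][cH:8]2)c1`. The molecule that supplies C9, N4 and N2 is a chain of three heavy atoms and nothing else: C9 bears one hydrogen and a triple bond to N4, N4 carries the positive formal charge, and N2, singly bonded to N4, carries one hydrogen and the negative formal charge. The other molecule is a benzene ring with two substituents meta to each other, a nitro group and a methylene group. That methylene group links the benzene ring to C3, and C3 is joined by a triple bond to C8, which ends the chain with one hydrogen. Among C9, N2, C3 and C8, only C3 bears a carbon substituent; the other three each bear one hydrogen. Two bonds form: C9-C3 forms between the carbon end of the chain and the substituted carbon of the triple bond, and N2-C8 forms between the nitrogen end and the terminal carbon. C9-N4 and C3-C8 start as triple bonds and end as bonds of the new ring. In the product, that ring of five atoms holds N2 and N4 side by side, with N2 bearing its hydrogen and neither nitrogen carrying a formal charge.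

We have computed 33 reactions of this reaction's class ourselves and counted them into a card (the numbers of one class's reactions, counted together); as drawn, each of them is a 1,3-dipolar cycloaddition of a nitrile imine to an alkyne; without exception they pair a nitrile imine with a terminal alkyne; the card takes, of each reaction, the path that bonds the substituted carbon of the alkyne to the carbon end of the dipole; their size: 10 to 15 non-hydrogen atoms in all. Energies are electronic energies at ωB97M-V/def2-TZVP//B3LYP-D3(BJ)/def2-SVP in the gas phase; a barrier counts from the separated molecules. With 5.5 kcal/mol as their median, eight of ten of the card's barriers fall between 1.5 kcal/mol and 9.4 kcal/mol. As an estimate for a member left out, the median of the others has a mean absolute error of 2.3 kcal/mol; for 52% of the members it lies within two kcal/mol. Estimated from the other members alone, this reaction's barrier is 5.4 kcal/mol. 7.9 kcal/mol is the barrier from this reaction's own calculation. This reaction's barrier falls inside the span of eight of ten of the card's barriers. At 2.5 kcal/mol too low, the estimate's miss is about as large as the card's mean error of 2.3 kcal/mol. At the saddle point, eight of ten of the card's reactions show C9-C3 at 2.32 Å to 2.47 Å; estimate 2.36 Å, calculation 2.33 Å; eight of ten of the card's reactions show N2-C8 at 2.28 Å to 2.45 Å; estimate 2.37 Å, calculation 2.37 Å.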